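`COC(=O)O[C@@H]1C[C@@:4]2(C)[N:7]=[CH:3][C@@H:9]1[N:6]=[N:5]2>>COC(=O)O[C@@H]1C[C:4](C)=[N:7][CH:3]=[CH:9]1.[N:6]#[N:5]`

`C[C@H]1C[C@:4]2(C)[N:7]=[CH:3][C@H:9]1[N:6]=[N:5]2>>C[C@H]1C[C:4](C)=[N:7][CH:3]=[CH:9]1.[N:6]#[N:5]`

One class holds both reactions shown: taken from left to right as drawn, either one is a retro-Diels-Alder loss of dinitrogen from the bridged adduct of an azine and an alkene or allene.

The methoxycarbonyloxy member and the methyl member share one bridged frame and one set of labelled atoms, and C4 bears a methyl group in each. On the left-hand side of either reaction stands a single bicyclic molecule with C4 and C9 as its bridgeheads; the three bridges hold N5 and N6, N7 and C3, and two unlabelled ring carbons. On the right-hand side stand two molecules: dinitrogen, made up of N5 and N6, and a six-membered ring with one ring nitrogen. In both reactions C4-N5 and N6-C9 break. N5-N6 rises to a triple bond, C4-N7 and C9-C3 each rise to a double bond, and C3-N7 drops to a single bond. One group is changed: the substituent on the unlabelled ring carbon bonded to C9 is a methoxycarbonyloxy group, attached through oxygen, in the methoxycarbonyloxy member and a methyl group in the methyl member. On both sides that carbon is bonded to C9 and to a methylene carbon, which is in turn bonded to C4. The changed group therefore sits next to C9, one of the atoms whose bonds change, on each side of the reaction.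

The four numbers rest on the structures optimised in the gas phase; the four reaction energies are electronic energies, computed at B3LYP-D3(BJ)/def2-SVP; both reaction energies are defined alike: the difference between the separate, relaxed molecules of the two sides, with the left-hand side subtracted; lower means further towards the negative; at 1.0 kcal/mol or less apart, two reaction energies are too close to call.

For the reaction energy in the gas phase the calculation returns -33.5 kcal/mol for the methoxycarbonyloxy member and -31.9 kcal/mol for the methyl member; the methoxycarbonyloxy member's reaction energy is the lower of the two, by 1.6 kcal/mol.

In a conductor-like polarizable continuum model of toluene, -32.5 kcal/mol is computed as the reaction energy of the methoxycarbonyloxy member, -30.5 kcal/mol as that of the methyl member; the two differ by 2.0 kcal/mol, with the methoxycarbonyloxy member the lower.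

Subtracting the methoxycarbonyloxy member's reaction energy from the methyl member's gives the energy of a formal exchange: the methyl member's reaction forwards, the methoxycarbonyloxy member's backwards.

On going from the gas phase to the conductor-like model of toluene the reaction energy of the methoxycarbonyloxy member shifts by +1.0 kcal/mol, the one of the methyl member by +1.4 kcal/mol; with its sign, the difference is +1.6 kcal/mol before and +2.0 kcal/mol after the change, 0.4 kcal/mol apart.

The count for this class covers 416 pairs built from 385 reactions: the median shift of a reaction energy is 1.3 kcal/mol in size, the median change of a difference 0.2 kcal/mol; eight in ten differences change by 0.4 kcal/mol or less; of 191 pairs with a lower member in the gas phase, that member is still the lower in the conductor-like model of toluene in 179, the other one in none, and the call is too close in 12; this pair was itself counted for the class.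

For one more pair from the class, take the difference as it stands in the gas phase and use that value in the conductor-like model of toluene: eight pairs out of ten stay within 0.4 kcal/mol; the ranking is kept in 179 of 191 ranked pairs; one reaction energy alone shifts by 1.3 kcal/mol in the median, at least double the 0.2 kcal/mol of a difference; agreement between the two settings is counted; the accuracy of the continuum model is a separate matter.

The rule, applied to this pair, misses by 0.4 kcal/mol, within the 0.4 kcal/mol allowed; the ranking is the same both times: the methoxycarbonyloxy member lies lower in the gas phase and in the conductor-like model of toluene.

How often such an estimate holds was counted on some computed cases of the class; for further cases it may hold less often.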